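Student: What happens to this sulfur compound in the reaction below, and what barrier does the step have?

Tutor: Let us take it patiently, beginning with the groups at the reacting atoms in the reaction as drawn, `Fc1c(F)c(F)c([S@:6](=[O:9])[S:5][CH2:8]c2ccccc2)c(F)c1F>>Fc1c(F)c(F)c([S:6][OH:9])c(F)c1F.c1ccc([CH:8]=[S:5])cc1`. On the left stands one molecule, and on the right stand two; no atom on either side carries a formal charge. S6 is the sulfinyl sulfur, and it holds three groups: a benzene ring with five fluorine atoms, a double bond to O9, and a single bond to S5. The drawing also gives S6 a defined configuration. S5, the other sulfur, has two neighbours, S6 and C8. C8 is a benzylic carbon: it carries a phenyl ring with no substituent, the named hydrogen H8, and one further hydrogen that has no label.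

As drawn, from left to right, this step is a syn elimination of a thiosulfinate over five centres, giving a thiocarbonyl compound and a sulfenic acid.

One bond forms in this step and two break. H8-C8 breaks and H8-O9 forms, and S5-S6 breaks as well, which parts the molecule in two. C8-S5 rises to a double bond, and S6-O9 drops to a single bond. At the saddle point the reacting atoms H8, O9, S6, S5 and C8 form a ring of five atoms. In the sulfenic acid, S6 now has two neighbours, the fluorinated ring and O9, and O9 bears the former H8. In the thiocarbonyl compound, S5 is a terminal atom on C8, which bears the phenyl ring and the unnamed hydrogen.

B3LYP-D3(BJ)/def2-SVP for energies, geometries and harmonic frequencies alike, an ideal gas at 298.15 K and 1 atm; in this class one molecule passes through the saddle point, and barriers count from the reactant at its lowest located minimum. From electronic to Gibbs free energy a barrier adds three changes: zero-point energy, thermal enthalpy, and entropy times minus the temperature. -4.2 kcal/mol: that is the correction of this step, whose barrier is 17.5 kcal/mol in electronic energy and 13.3 kcal/mol in free energy. The entropy term alone comes to -0.5 kcal/mol: a single molecule keeps its translation and nearly all its rotation on the way to the saddle point. The median of the corrections over 96 counted steps of this class is -3.2 kcal/mol; between -4.1 kcal/mol and -2.8 kcal/mol lie four of five; the step told here lies under that range. An estimate for a further step of the class: its electronic barrier with 3.2 kcal/mol taken off, give or take 0.9 kcal/mol; at least four counted steps in five bear that out. Checked on this step itself: 14.3 kcal/mol from the rule, 13.3 kcal/mol from the calculation, a distance of 1.0 kcal/mol, outside the margin. With the geometries unchanged, a better level, ωB97M-V/def2-TZVP, gives this step an electronic barrier of 28.3 kcal/mol.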